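The question is which bonds change in the step `c1ccc(O/[CH:2]=[CH:5]\[CH2:8][O:7][CH:9]=[CH2:6])cc1>>c1ccc(O[C@@H:2]([CH2:6][CH:9]=[O:7])[CH:5]=[CH2:8])cc1`, and what barrier the calculation finds for it.

C6-C2 forms and O7-C8 breaks: these are the one new bond and the one lost bond of the step. Read along the reactant, the reacting atoms run as an open chain: C2, C5, C8, O7, C9, C6. C2 and C5 are the two carbons of the enol ether double bond, and C2 carries the phenoxy group. The phenoxy group and C8 stand cis across that double bond. C8 is the methylene carbon that links the double bond to O7. C9 and C6 make up the vinyl group on O7, with C6 as its terminal methylene carbon. The two ends of the chain, C2 and C6, are the atoms that join, and the bond that breaks lies midway along the chain.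

The other bonds of the chain answer to this. C9-O7 rises to a double bond, so C9 becomes an aldehyde carbon. C8-C5 rises to a double bond, so C5 and C8 make up a new terminal vinyl group. C6-C9 drops to a single bond, and C5-C2 drops to a single bond. All five bonds of the chain thus change. The phenyl ring stays as drawn, and none of its bonds changes. In the product, C2 bears its hydrogen, the phenoxy group, the new vinyl group and the methylene carbon C6, which leads on to the aldehyde. C2 is therefore a stereocentre as drawn. At the transition state the six reacting atoms form a ring of six atoms, with the shape of a boat.

How high is this saddle point?

No structure was relaxed in a solvent: each number there rests on single points at the gas-phase geometries and is set against the gas phase; energies are electronic, at B3LYP-D3(BJ)/def2-SVP, the barrier counted from the minimum at the reactant end of the path; 0.5 kcal/mol or less counts as about the same. The calculation finds a barrier of 32.1 kcal/mol in the gas phase. The conductor-like model lowers the barrier by 2.3 kcal/mol in acetonitrile and lowers it by 1.2 kcal/mol in toluene. SMD lowers the barrier by 2.1 kcal/mol in acetonitrile and lowers it by 1.2 kcal/mol in toluene. The conductor-like model and SMD lie within 0.5 kcal/mol of each other in the barrier, for each solvent. By charge is meant the IAO charge. The labelled atoms are C2, C5, C6, C8, C9 and O7, the six atoms of the open chain in the reactant, and at them C6-C2 forms, O7-C8 breaks, C9-O7 and C8-C5 rise to double bonds, and C6-C9 and C5-C2 drop to single bonds. The labelled atoms bear 0.32 e more charge, whatever its sign, at the transition state than at the reactant end of the path. Of every 100 steps computed alike whose labelled atoms bear over 0.10 e more charge, signs aside, at the transition state, acetonitrile in the conductor-like model lowers the barrier in 71, leaves it about the same in 20 and raises it in 9: this step is one of the 71 with the lower barrier; in SMD acetonitrile lowers this step's barrier.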